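The acetoxymethyl member: `CC(=O)OC[C:4](=O)[O:9]/[CH:2]=[N:1]/C>>CC(=O)OC[C:4](=O)[N:1](C)[CH:2]=[O:9]`. The hydrogen member: `C/[N:1]=[CH:2]/[O:9][CH:4]=O>>C[N:1]([CH:2]=[O:9])[CH:4]=O`. The pair shown is made of two reactions of a single class: from left to right as drawn, a Mumm rearrangement each time.

Shared by the acetoxymethyl member and the hydrogen member: one reacting core with the same labels. On the left-hand side, N1 bears a methyl group and is double-bonded to C2. C2 carries a hydrogen and a single bond to O9, and O9 is joined to C4, which has its own carbonyl oxygen. N1 and C4 have no bond between them there. On the right-hand side, N1 is a nitrogen with three carbon neighbours: its methyl carbon, C2 and C4. C2 is a formyl carbon with O9 as its carbonyl oxygen, and C4 is a carbonyl carbon on that nitrogen. New on the right is N1-C4; gone is O9-C4. C2-O9 rises to a double bond and C2-N1 drops to a single bond. The changed group is the one on C4: a hydrogen in the hydrogen member, an acetoxymethyl group, attached through its methylene carbon, in the acetoxymethyl member. It sits directly on C4, an atom whose bonds change, on both sides. On the left-hand side C4 links it to O9, on the right-hand side to N1.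

For both members the reaction energy is taken between the reactant and the product, each at its lowest located minimum, right-hand side less left-hand side; neither the kind of energy nor the level changes: each number is an electronic reaction energy at B3LYP-D3(BJ)/def2-SVP; reactants and products keep their gas-phase structures, and the solvent model is applied to these in a single-point calculation; lower means further towards the negative; at 1.0 kcal/mol or less apart, two reaction energies are too close to call. For the reaction energy in the gas phase the calculation returns -19.3 kcal/mol for the acetoxymethyl member and -23.0 kcal/mol for the hydrogen member: the hydrogen member is lower in reaction energy by 3.7 kcal/mol. The reaction energies in a conductor-like polarizable continuum model of acetonitrile are -20.3 kcal/mol (the acetoxymethyl member) and -24.8 kcal/mol (the hydrogen member); the two differ by 4.5 kcal/mol, with the hydrogen member the lower. Run the hydrogen member's reaction forwards and the acetoxymethyl member's backwards, on paper: the energy of that exchange is the hydrogen member's reaction energy less the acetoxymethyl member's. From the gas phase to the conductor-like model of acetonitrile, -1.0 kcal/mol is the shift of the acetoxymethyl member's reaction energy and -1.8 kcal/mol that of the hydrogen member's: the difference goes from -3.7 kcal/mol to -4.5 kcal/mol, a change of 0.8 kcal/mol. Within the class (136 counted pairs from 109 reactions), signs aside, the median is 0.9 kcal/mol for a reaction energy's shift and 0.7 kcal/mol for a difference's change, and 1.2 kcal/mol bounds the change in eight pairs out of ten; a lower member can be named in the gas phase in 96 pairs: in the conductor-like model of acetonitrile the same member is lower in 92, the other in none, and the call is too close in 4; that count includes this pair. If the pair is a new one of this class, take the difference as it stands in the gas phase and use that value in the conductor-like model of acetonitrile: eight pairs out of ten stay within 1.2 kcal/mol; of the 96 ranked pairs the ranking survives in 92; one reaction energy alone shifts by 0.9 kcal/mol in the median, more than the 0.7 kcal/mol of a difference but short of double; the 1.2 kcal/mol reflects how the differences scatter, not how accurate the continuum model is. This pair: a change of 0.8 kcal/mol in the difference, within the 1.2 kcal/mol that covers eight pairs in ten; the ranking is the same both times: the hydrogen member lies lower in the gas phase and in the conductor-like model of acetonitrile.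

How often such an estimate holds was counted on some computed cases of the class; for further cases it may hold less often.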